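The question is how high the barrier is for the cycloaddition of the ketene `C[C:4](=[C:1]=O)C(C)C` to the aldehyde `CCC[CH:7]=[O:6]`, and what each way of quoting that barrier gives.

C4 carries a methyl and an isopropyl group and is doubly bonded to C1, which bears the ketene oxygen. C7 carries a propyl chain and a hydrogen and is doubly bonded to O6. C4-C7 forms and C1-O6 forms in the same step, while C4-C1 drops to a single bond and C7-O6 drops to a single bond. The product `CCC[C@H]1OC(=O)[C@]1(C)C(C)C` is a lactone with a four-membered ring.

From these structures the forecaster reasoned that C1 was strongly electrophilic and that O6 was the nucleophilic end of the aldehyde. The alkyl groups on C4 should make it a better nucleophile toward C7, but they should also make the new bond to a quaternary centre costly. C7 should be only moderately electrophilic in an unactivated aldehyde. The forecaster reasoned that without catalyst or solvent the molecules alone had to carry the separated charge, and that this would add to the barrier. For the reaction energy, the forecaster reasoned that trading two pi bonds for two sigma bonds and creating an ester carbonyl was strongly favourable. The four-membered ring and the quaternary carbon beside a secondary carbon should cost energy in return, so the step should be clearly downhill but not enormously so.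

Energies are given in electronic energy at ωB97M-V/def2-TZVP//B3LYP-D3(BJ)/def2-SVP in the gas phase, unless something else is named, and a barrier is counted from the separated molecules. The calculation finds a 24.9 kcal/mol barrier in electronic energy above the separated molecules at ωB97M-V/def2-TZVP//B3LYP-D3(BJ)/def2-SVP in the gas phase. The blind forecast of 32.0 kcal/mol for the barrier in electronic energy above the separated molecules at ωB97M-V/def2-TZVP//B3LYP-D3(BJ)/def2-SVP in the gas phase was 7.1 kcal/mol too high. Across the whole step, the computed result is a reaction energy of -36.0 kcal/mol in electronic energy between the separate, relaxed molecules of the two sides at ωB97M-V/def2-TZVP//B3LYP-D3(BJ)/def2-SVP in the gas phase. As for this quantity, the blind forecast of -21.0 kcal/mol for the reaction energy in electronic energy between the separate, relaxed molecules of the two sides at ωB97M-V/def2-TZVP//B3LYP-D3(BJ)/def2-SVP in the gas phase was 15.0 kcal/mol too high.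

Zero-point energy is the vibrational energy that a molecule retains in its lowest vibrational state. With this term included, the saddle point stands at a 26.5 kcal/mol barrier in electronic energy with zero-point energy above the separated molecules at ωB97M-V/def2-TZVP//B3LYP-D3(BJ)/def2-SVP in the gas phase. Going from electronic energy to electronic energy with zero-point energy at B3LYP-D3(BJ)/def2-SVP in the gas phase raises the barrier, counted from the separated molecules, by 1.6 kcal/mol. Enthalpy gives a 25.7 kcal/mol barrier in enthalpy above the separated molecules at ωB97M-V/def2-TZVP//B3LYP-D3(BJ)/def2-SVP in the gas phase. Going from electronic energy to enthalpy at B3LYP-D3(BJ)/def2-SVP in the gas phase moves the barrier, counted from the separated molecules, by 0.8 kcal/mol, which counts as about the same. Free energy comes next, and the harmonic treatment gives a 40.0 kcal/mol barrier in free energy (harmonic, 1 atm) above the separated molecules at ωB97M-V/def2-TZVP//B3LYP-D3(BJ)/def2-SVP in the gas phase. Treating the low modes after Grimme gives a 40.5 kcal/mol barrier in free energy (low modes after Grimme, 1 atm) above the separated molecules at ωB97M-V/def2-TZVP//B3LYP-D3(BJ)/def2-SVP in the gas phase. With the other standard state, the harmonic treatment gives a 38.1 kcal/mol barrier in free energy (harmonic, 1 M) above the separated molecules at ωB97M-V/def2-TZVP//B3LYP-D3(BJ)/def2-SVP in the gas phase. The Grimme treatment in that standard state gives a 38.6 kcal/mol barrier in free energy (low modes after Grimme, 1 M) above the separated molecules at ωB97M-V/def2-TZVP//B3LYP-D3(BJ)/def2-SVP in the gas phase.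

The geometries now stay fixed while the level changes. The barrier in electronic energy above the separated molecules in the gas phase, always with the saddle point and the minima on both sides as optimised at B3LYP-D3(BJ)/def2-SVP, comes to 21.4 kcal/mol at B3LYP-D3(BJ)/def2-SVP, 20.0 kcal/mol at B3LYP-D3(BJ)/6-31G(d), 19.5 kcal/mol at PBE0-D3(BJ)/def2-SVP, 21.5 kcal/mol at PBE0-D3(BJ)/def2-TZVP and 24.9 kcal/mol at ωB97M-V/def2-TZVP. Against the geometry's own level, in electronic energy in the gas phase, the change from B3LYP-D3(BJ)/def2-SVP to B3LYP-D3(BJ)/6-31G(d)//B3LYP-D3(BJ)/def2-SVP lowers the barrier, counted from the separated molecules, by 1.4 kcal/mol. In electronic energy in the gas phase, the change from B3LYP-D3(BJ)/def2-SVP to PBE0-D3(BJ)/def2-SVP//B3LYP-D3(BJ)/def2-SVP lowers the barrier, counted from the separated molecules, by 1.9 kcal/mol. In electronic energy in the gas phase, the change from B3LYP-D3(BJ)/def2-SVP to PBE0-D3(BJ)/def2-TZVP//B3LYP-D3(BJ)/def2-SVP moves the barrier, counted from the separated molecules, by 0.1 kcal/mol, which counts as about the same.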